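`C[C:1](=O)[O:7]/[CH:3]=[C:9](/CC#N)[C:5](C)=[O:8]>>C[C:1](=O)[O:8]/[C:5](C)=[C:9](/CC#N)[CH:3]=[O:7]`

`C[C:1](=O)[O:7]/[CH:3]=[C:9](/C(F)F)[C:5](C)=[O:8]>>C[C:1](=O)[O:8]/[C:5](C)=[C:9](/C(F)F)[CH:3]=[O:7]`

The two reactions drawn here belong to one class: read from left to right, each is a 1,5-shift of an acyl group between the two oxygens of an enol ester of a 1,3-dicarbonyl compound.

Same in both: an acetyl group, with C1 as its carbonyl carbon, starts on O7, and O7 sits on C3, a vinyl carbon carrying one hydrogen. C3 is double-bonded to C9, and C9 also carries C5, the carbon of a ketone with a methyl group and the carbonyl oxygen O8. Each reactant is therefore an enol acetate with a ketone attached to the double bond.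

The bond changes are also shared: O8-C1 forms and O7-C1 breaks, so the acetyl group passes from O7 to O8. In the same step, C3-O7 rises to a double bond, O8-C5 drops to a single bond, C5-C9 rises to a double bond and C9-C3 drops to a single bond.

The one difference is the group on C9: a cyanomethyl group in the cyanomethyl member, a difluoromethyl group in the difluoromethyl member. C9 forms and breaks no bond as drawn. It is the middle carbon between C3 and C5, so the group stands next to the two carbons bearing O7 and O8.

Each product has the acetyl group on O8, with C5 as an enol carbon still carrying its methyl group. C3 is now an aldehyde carbon, with O7 as its carbonyl oxygen, and C9 keeps its group.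

The zero of both barriers is the reactant at its lowest located minimum; which barrier is the lower is said only for gaps over 1.0 kcal/mol; the numbers compared are electronic energies at B3LYP-D3(BJ)/def2-SVP; both media use one set of geometries, optimised in the gas phase.

The cyanomethyl member comes to a barrier of 18.0 kcal/mol in the gas phase, the difluoromethyl member to one of 14.6 kcal/mol, a gap of 3.4 kcal/mol with the difluoromethyl member as the lower.

In a conductor-like polarizable continuum model of acetonitrile, the cyanomethyl member has a barrier of 18.0 kcal/mol and the difluoromethyl member one of 16.0 kcal/mol, a gap of 2.0 kcal/mol with the difluoromethyl member as the lower.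

Going from the gas phase to the conductor-like model of acetonitrile, the barrier of the cyanomethyl member moves by 0.0 kcal/mol, that of the difluoromethyl member by +1.4 kcal/mol; the difluoromethyl member's barrier less the cyanomethyl member's makes a gap of -3.4 kcal/mol before the change and of -2.0 kcal/mol after, a move of 1.4 kcal/mol.

Taking the counted pairs of the class together, 311 pairs of 235 reactions, 0.5 kcal/mol is the median size of a barrier's move and 0.3 kcal/mol that of a gap's; eight of ten gaps move by 0.8 kcal/mol or less; the order that is called in the gas phase, in 175 pairs, stands in the conductor-like model of acetonitrile in 149, is turned round in none and is too close to call in 26; this pair is one of those counted.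

When a further pair of the class is taken up, carry the gap over from the gas phase to the conductor-like model of acetonitrile unchanged and allow 0.8 kcal/mol, which covers eight cases of ten; a single barrier moves further, though by less than twice as much: 0.5 kcal/mol in the median against 0.3 kcal/mol; the 0.8 kcal/mol comes from the spread of the gaps' moves and says nothing of the error of the continuum model.

This pair's gap moves by 1.4 kcal/mol, beyond the allowance of 0.8 kcal/mol; the pair's order holds: the difluoromethyl member has the lower barrier in the gas phase and in the conductor-like model of acetonitrile.

How often such an estimate holds was counted on some computed cases of the class; for further cases it may hold less often.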